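`COC(=O)[N-:6][N+:7](C)=[CH2:5].N#CC[C:9]#[CH:8]>>COC(=O)[N:6]1[N:7](C)[CH2:5][C:9](CC#N)=[CH:8]1`

`COC(=O)[N-:6][N+:7](C)=[CH2:5].Brc1ccc([C:9]#[CH:8])cc1>>COC(=O)[N:6]1[N:7](C)[CH2:5][C:9](c2ccc(Br)cc2)=[CH:8]1`

The two reactions shown share their class: either one, taken from left to right as drawn, is a 1,3-dipolar cycloaddition of an azomethine imine to an alkyne.

Both members start from the same azomethine imine. Its N6 bears a methoxycarbonyl group and the negative charge, its N7 bears a methyl group and the positive charge, and N7 is doubly bonded to the methylene carbon C5. The partner on the left-hand side is a terminal alkyne, with C8 as the end carbon holding the hydrogen and C9 as the inner carbon. On the right-hand side of each member stands one neutral molecule with a five-membered ring. That ring runs N6, N7, C5, C9, C8 and back to N6. Two bonds form, the same in both members: C5-C9 and N6-C8. No bond is broken outright as drawn. C5-N7 drops to a single bond, C9-C8 drops from triple to double, and both formal charges are gone.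

The one group that is changed is the substituent on C9. In the cyanomethyl member, C9 holds a methylene carbon, and the cyano group stands on that carbon, one atom off C9. In the 4-bromophenyl member, C9 holds a benzene ring through one of its carbons, with the bromine on the ring carbon opposite that one. Either group sits directly on an atom whose bonds change: on the left-hand side at the inner alkyne carbon, on the right-hand side at the ring atom C9, which now lies between C5 and C8.

Reactants and products keep the structures optimised at B3LYP-D3(BJ)/def2-SVP, at whichever level their energy is computed; one definition serves both members: right-hand side less left-hand side, taken between the separate, relaxed molecules of the two sides; lower means more negative or less positive, and a lower member is named only where the two differ by more than 1.0 kcal/mol; gas phase and electronic energy are common to the four reaction energies.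

At M06-2X/def2-TZVP the reaction energy of the cyanomethyl member is -66.4 kcal/mol and that of the 4-bromophenyl member -64.5 kcal/mol; the cyanomethyl member's reaction energy is the lower of the two, by 1.9 kcal/mol.

The cyanomethyl member's reaction energy at ωB97M-V/def2-TZVP amounts to -69.9 kcal/mol, the 4-bromophenyl member's to -67.6 kcal/mol; the two differ by 2.3 kcal/mol, with the cyanomethyl member the lower.

Subtracting the cyanomethyl member's reaction energy from the 4-bromophenyl member's gives the energy of a formal exchange: the 4-bromophenyl member's reaction forwards, the cyanomethyl member's backwards.

From M06-2X/def2-TZVP to ωB97M-V/def2-TZVP, -3.5 kcal/mol is the shift of the cyanomethyl member's reaction energy and -3.1 kcal/mol that of the 4-bromophenyl member's; the difference reads +1.9 kcal/mol at M06-2X/def2-TZVP and +2.3 kcal/mol at ωB97M-V/def2-TZVP and so changes by 0.4 kcal/mol.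

Within the class (263 counted pairs from 257 reactions), by size, reaction energies shift by 3.2 kcal/mol in the median and differences change by 0.3 kcal/mol; eight in ten differences change by no more than 0.6 kcal/mol; ranking is possible at M06-2X/def2-TZVP for 212 pairs: at ωB97M-V/def2-TZVP the ranking comes out the same in 202, opposite in none, too close to call in 10; the pairs counted for the class include this pair.

For a pair of the class that was not counted, the difference at M06-2X/def2-TZVP is kept as the estimate at ωB97M-V/def2-TZVP, with 0.6 kcal/mol either way covering eight cases out of ten; of the 212 ranked pairs the ranking survives in 202; for a single reaction energy the median shift is 3.2 kcal/mol: at least twice a difference's 0.3 kcal/mol; whether either level is right in itself, these counts do not say.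

This pair's own difference changes by 0.4 kcal/mol between the two settings, within the rule's 0.6 kcal/mol; the ranking is the same both times: the cyanomethyl member lies lower at M06-2X/def2-TZVP and at ωB97M-V/def2-TZVP.

How often such an estimate holds was counted on some computed cases of the class; for further cases it may hold less often.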